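`CC(=O)N(C)[C:3]1=[CH:8][CH2:2][O:4][S@:6](=O)[CH2:7]1`

The ring in which the bonds change has six atoms, running C3, C8, C2, O4, S6, C7 and back to C3, and the step as drawn is `CC(=O)N(C)[C:3]1=[CH:8][CH2:2][O:4][S@:6](=O)[CH2:7]1>>CC(=O)N(C)[C:3]([CH:8]=[CH2:2])=[CH2:7].O=[S:6]=[O:4]`. As drawn, from left to right, this step is a retro-hetero-Diels-Alder loss of sulfur dioxide from a sultine to a diene. The reactant `CC(=O)N(C)[C:3]1=[CH:8][CH2:2][O:4][S@:6](=O)[CH2:7]1` is one neutral molecule, and the sultine ring holds a single carbon-carbon double bond, C3-C8. C3 carries an amide nitrogen, which bears a methyl group and an acetyl group. C8 carries one hydrogen, while C2 and C7 are methylene carbons. S6 is a stereocentre with a doubly bonded oxygen outside the ring. The product side has two neutral molecules. One is the diene `[CH2:2]=[CH:8][C:3](=[CH2:7])N(C)C(C)=O`, an open chain of four carbons in the sequence C7, C3, C8, C2, with C7 and C2 as its terminal methylene carbons. The other is sulfur dioxide, `O=[S:6]=[O:4]`, which contains S6 and O4. Two bonds break: C7-S6, which joins a methylene carbon to sulfur, and C2-O4, which joins the other methylene carbon to the ring oxygen. C7-C3 rises to a double bond, and so does C8-C2. C3-C8 drops to a single bond. O4-S6 rises to a double bond. S6 is no stereocentre in sulfur dioxide, where its two oxygen atoms are alike. Each reaction energy is the difference between the separate, relaxed molecules of the two sides: what the product side has, less what the reactant side has; in this class one molecule becomes two; geometries, harmonic frequencies and energies are all computed at B3LYP-D3(BJ)/def2-SVP in the gas phase; 298.15 K, every species an ideal gas at 1 atm. A correction of -17.1 kcal/mol leads from this step's reaction energy of 11.2 kcal/mol in electronic energy to -5.9 kcal/mol in free energy. The entropy term alone comes to -14.4 kcal/mol: two molecules move and turn freely where one did, and what was vibration is now free motion; beside the entropy term stands -2.7 kcal/mol of zero-point energy and thermal enthalpy. Leaving the class aside and counting all 8,144 computed steps in which one molecule becomes two, none larger than 24 non-hydrogen atoms, the median of the corrections is -15.1 kcal/mol and four in five fall between -17.1 kcal/mol and -13.3 kcal/mol; where no class is known, take 15.1 kcal/mol off the electronic reaction energy and keep a margin of 2.0 kcal/mol. The margin is too narrow for some kinds of splitting, though, which take off about 18 kcal/mol. In this class by itself 326 steps are counted: a median correction of -16.3 kcal/mol, with four in five from -17.0 kcal/mol to -15.7 kcal/mol; this step lies under that range. The reaction energy in free energy of a further step of this class is estimated by its electronic reaction energy less 16.3 kcal/mol, the margin being 0.7 kcal/mol, as far as that range reaches from the median; such a margin covers the correction alone and says nothing of how accurate either reaction energy is. This step by the coarser rule: -3.9 kcal/mol, against -5.9 kcal/mol from the calculation, a gap of 2.0 kcal/mol, inside that rule's margin of 2.0 kcal/mol. By the class's median, 11.2 kcal/mol less 16.3 kcal/mol, the estimate for this step is -5.1 kcal/mol: a gap of 0.8 kcal/mol to the computed -5.9 kcal/mol, outside the class's margin of 0.7 kcal/mol; of the two the class's rule lands nearer. The def2-SVP basis is too small for the bonds of oxidised sulfur. This step's electronic reaction energy is better taken from ωB97M-V/def2-TZVP, which on the same geometries gives +5.6 kcal/mol.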